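`N#Cc1n[cH:1][cH:7][nH:12]1>>[N-]=C=C1[N+]#[C:1][CH2:7][NH:12]1` is the first reaction and `C1[O:10][C:8]1([CH:6]=[O:11])[CH:4]=[O:13]>>C1[O:10][C@@H:4]2[O:13][C@H:6]3[O:11][C@:8]132` is the second reaction, two computed rearrangements that share no molecule. Do two such barriers keep their order and their distance from one another on the way from electronic energy to free energy?

The first reaction starts from `N#Cc1n[cH:1][cH:7][nH:12]1`, a five-membered ring of three carbon atoms and two nitrogen atoms. The carbon atom between the two nitrogen atoms carries a cyano group. N12 is the ring nitrogen that bears a hydrogen atom. Its neighbour C7 bears one hydrogen atom. C1, next to C7, bears H1 and is joined on its other side to the second ring nitrogen, which bears none. The event is the shift of one hydrogen atom between neighbouring carbon atoms: C1-H1 breaks and C7-H1 forms. At the saddle point three of the four named atoms form a ring, and a bond that changes lies outside it. The product `[N-]=C=C1[N+]#[C:1][CH2:7][NH:12]1` keeps the five-membered ring. C7 is now a methylene carbon that holds its own hydrogen atom and the former H1, and it is still bonded to N12. C1 holds no hydrogen atom and is drawn with a triple bond to the neighbouring ring nitrogen, which carries a formal positive charge. The former cyano group is drawn as two cumulated double bonds that run from the ring carbon to a terminal nitrogen with a formal negative charge.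

The second reaction starts from `C1[O:10][C:8]1([CH:6]=[O:11])[CH:4]=[O:13]`, an epoxide whose three-membered ring consists of a methylene carbon, O10 and C8. C8 carries two aldehyde groups, one made of C6 and O11, the other of C4 and O13. The epoxide opens at its substituted carbon: C8-O10 breaks. O10 stays on the methylene carbon and turns to one aldehyde carbon, where C4-O10 forms. The oxygen of that aldehyde group reaches the other aldehyde carbon, and O13-C6 forms. The oxygen of the other aldehyde group closes onto the carbon that the epoxide oxygen has left, and C8-O11 forms. O13-C4 drops to a single bond, and C6-O11 drops to a single bond. The reacting atoms form a ring of six atoms at the saddle point. The product `C1[O:10][C@@H:4]2[O:13][C@H:6]3[O:11][C@:8]132` has three rings that share C8. One is a four-membered ring of the methylene carbon, O10, C4 and C8, one a four-membered ring of C4, O13, C6 and C8, and one a three-membered ring of C6, O11 and C8. No carbonyl group is left, and no atom is drawn with a formal charge.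

Read off the drawings, the two reactions are alike in several points. Each turns one cyclic molecule into one isomer, and each has heteroatoms next to the reacting carbon atoms. They differ in much else. The heteroatoms of the first reaction are nitrogen atoms, those of the second reaction oxygen atoms. The first reaction keeps its one ring and ends with two formal charges; the second reaction goes from one ring to three and ends with none. In the first reaction one bond forms and one breaks, in the second reaction three form and one breaks. On the count of molecules and on hydrogen, one or more of the bonds that form or break in the first reaction end at a hydrogen atom, in the second reaction none does; both start from one molecule and end as one.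

All barriers here stand at ωB97M-V/def2-TZVP on geometries from B3LYP-D3(BJ)/def2-SVP in the gas phase; each barrier is counted from the minimum at the reactant end of the path. Temperature 298.15 K; zero-point and thermal terms from the frequencies at B3LYP-D3(BJ)/def2-SVP. For the first reaction, in kcal/mol: 82.3 in electronic energy, 78.3 with zero-point energy, 78.4 as an enthalpy, 78.3 as a free energy (harmonic, 1 atm), 78.3 as a free energy (low modes after Grimme, 1 M). From electronic energy to free energy, the second reaction's barrier in kcal/mol reads 81.8, 81.7 (zero-point energy added), 81.0 (enthalpy), 83.0 (free energy, harmonic, 1 atm), 82.7 (free energy, low modes after Grimme, 1 M).

What does the zero-point energy do to each barrier? In the calculation, zero-point energy shifts the first reaction's barrier by -4.0 kcal/mol and the second reaction's by -0.1 kcal/mol; 3.9 kcal/mol lies between the two steps, and the lower one is the first reaction's. And the step from enthalpy to free energy? Here going from enthalpy to free energy (harmonic, 1 atm) moves the second reaction's barrier by +2.0 kcal/mol and the first reaction's by -0.1 kcal/mol: the second reaction's step is the higher by 2.1 kcal/mol. Where does each zero-point step stand among computed reactions of its own kind? For the hydrogen shift, the first reaction's zero-point step, -4.0 kcal/mol, lies between the first and the last tenth of the 2,900 computed reactions from one molecule with a hydrogen among the atoms whose bonds form or break: median -3.7 kcal/mol, first and last tenth -5.5 kcal/mol and -2.6 kcal/mol. For the epoxide rearrangement, the second reaction's zero-point step, -0.1 kcal/mol, lies above the last tenth of the 4,051 computed reactions from one molecule with no hydrogen among the atoms whose bonds form or break: median -1.8 kcal/mol, first and last tenth -3.3 kcal/mol and -0.8 kcal/mol. What does the change of standard state add? Moving the standard state from 1 atm to 1 M leaves both free-energy barriers as they are: in each reaction one species goes in and one saddle point comes out. The opening question can now be taken up: in electronic energy the two barriers lie within 1.0 kcal/mol of each other; in free energy (low modes after Grimme, 1 M) the second reaction's is the higher by 4.4 kcal/mol. On the zero-point step, as in 81 of 100 pairs of this kind, the reaction with a hydrogen among the atoms whose bonds form or break has the lower zero-point step.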